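`C[N+:8](=[CH2:9])[N-:2]C(=O)C(F)(F)F.OC[C:5]#[CH:7]>>C[N:8]1[CH2:9][C:5](CO)=[CH:7][N:2]1C(=O)C(F)(F)F`

`C[N+:8](=[CH2:9])[N-:2]C(=O)C(F)(F)F.FC(F)(F)[C:5]#[CH:7]>>C[N:8]1[CH2:9][C:5](C(F)(F)F)=[CH:7][N:2]1C(=O)C(F)(F)F`

The pair shown is made of two reactions of a single class: each time, from left to right as drawn, a 1,3-dipolar cycloaddition of an azomethine imine to an alkyne.

The group on C5 is the single change between the two reactions: a hydroxymethyl group in the hydroxymethyl member, a trifluoromethyl group in the trifluoromethyl member. On the left-hand side of each member stand two separate molecules. One is the same azomethine imine in both, with a formal positive charge on N8, which carries a methyl group and a double bond to the methylene carbon C9, and a formal negative charge on N2, which carries a trifluoroacetyl group. The other is a terminal alkyne, with C7 bearing hydrogen and C5 bearing the varied group. On the right-hand side stands one neutral molecule with a five-membered ring. Around that ring run N8, C9, C5, C7 and N2, in that order. The right-hand side has two bonds that the left-hand side lacks: C9-C5 and N2-C7. No bond is lost entirely: C9-N8 drops to a single bond, and C5-C7 drops from a triple to a double bond. The formal charges on N8 and N2 are gone. The varied group stands directly on C5, an atom whose bonds change: on the left-hand side at one end of the triple bond, on the right-hand side on the ring carbon that carries the new bond to C9 and the double bond to C7.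

Reaction energies are ranked with their signs, the more negative being the lower, and not ranked at 1.0 kcal/mol or less apart; both reaction energies are defined alike: the difference between the separate, relaxed molecules of the two sides, with the left-hand side subtracted; reactants and products keep the structures optimised at B3LYP-D3(BJ)/def2-SVP, at whichever level their energy is computed; only the level changes; the reaction energies stay electronic and in the gas phase.

The hydroxymethyl member's reaction energy at B3LYP-D3(BJ)/def2-SVP amounts to -62.8 kcal/mol, the trifluoromethyl member's to -68.3 kcal/mol, so that the trifluoromethyl member lies 5.5 kcal/mol lower.

At ωB97M-V/def2-TZVP the reaction energy of the hydroxymethyl member is -59.9 kcal/mol and that of the trifluoromethyl member -65.8 kcal/mol; the two differ by 5.9 kcal/mol, with the trifluoromethyl member the lower.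

The difference, the trifluoromethyl member's reaction energy less the hydroxymethyl member's, is itself a reaction energy: that of a formal exchange, the trifluoromethyl member's reaction run forwards and the hydroxymethyl member's run backwards.

From B3LYP-D3(BJ)/def2-SVP to ωB97M-V/def2-TZVP, +2.9 kcal/mol is the shift of the hydroxymethyl member's reaction energy and +2.5 kcal/mol that of the trifluoromethyl member's; the difference reads -5.5 kcal/mol at B3LYP-D3(BJ)/def2-SVP and -5.9 kcal/mol at ωB97M-V/def2-TZVP and so changes by 0.4 kcal/mol.

The count for this class covers 263 pairs built from 257 reactions: 0.5 kcal/mol is the median size of a difference's change, 1.8 kcal/mol that of a reaction energy's shift; in eight pairs out of ten the change is 0.9 kcal/mol or less; a lower member is named at B3LYP-D3(BJ)/def2-SVP in 197 pairs; at ωB97M-V/def2-TZVP that member stays lower in 190, gives way in none, and the call is too close in 7; this pair was itself counted for the class.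

If a further pair from the class is to be judged, the difference at ωB97M-V/def2-TZVP can be put equal to the one at B3LYP-D3(BJ)/def2-SVP, a rule that is off by 0.9 kcal/mol or less eight times out of ten; the lower member stays the lower in 190 of 197 pairs that can be ranked; one reaction energy alone shifts by 1.8 kcal/mol in the median, at least double the 0.5 kcal/mol of a difference; the 0.9 kcal/mol reflects how the differences scatter, not how accurate either level is.

Held against that rule, this pair's difference changes by 0.4 kcal/mol, within the rule's 0.9 kcal/mol; at B3LYP-D3(BJ)/def2-SVP as at ωB97M-V/def2-TZVP, the lower reaction energy belongs to the trifluoromethyl member.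

How often such an estimate holds was counted on some computed cases of the class; for further cases it may hold less often.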